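The bonds that have to be made and broken all stand in the labelled reaction on the board: `C[C:7]1=[C:3](c2ccoc2)[C@H:5]2CC[C@@H:9]1[C:4]2=[O:8]>>C[C:7]1=[CH:9]CC[CH:5]=[C:3]1c1ccoc1.[C-:4]#[O+:8]`. C5-C4 breaks and C9-C4 breaks. C5-C3 rises to a double bond, C7-C9 rises to a double bond, and C3-C7 drops to a single bond. C4-O8 is drawn double in the ketone and triple in the carbon monoxide on the right. Let us read the left side once more. C4 is the carbonyl carbon, bonded to both C5 and C9, so it bridges a six-membered carbon ring that also holds C3, C7 and two methylene carbons. C3 carries the furyl group and C7 the methyl group, and both groups stay in place on the diene. The step drawn here, read from left to right, is a cheletropic loss of carbon monoxide from a cyclic ketone to a diene.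

Two things are open for us. How high is the saddle point of this step, and how far does that number differ from level to level? The saddle point and the minima on both sides were optimised at B3LYP-D3(BJ)/def2-SVP, and every other level here is a single point on those structures. To start with, the level is B3LYP-D3(BJ)/def2-SVP in the gas phase and the energies are given in electronic energy, unless something else is named; a barrier is counted from the reactant at its lowest located minimum. The step carries a 37.0 kcal/mol barrier in electronic energy above the reactant at its lowest located minimum at B3LYP-D3(BJ)/def2-SVP in the gas phase. What lies between its two sides? The calculation has a 14.5 kcal/mol reaction energy in electronic energy between the separate, relaxed molecules of the two sides at B3LYP-D3(BJ)/def2-SVP in the gas phase.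

Now we keep those structures and turn to B3LYP/6-31G(d). The computed step has a 36.5 kcal/mol barrier in electronic energy above the reactant at its lowest located minimum at B3LYP/6-31G(d)//B3LYP-D3(BJ)/def2-SVP in the gas phase. For its two sides we read a 10.4 kcal/mol reaction energy in electronic energy between the separate, relaxed molecules of the two sides at B3LYP/6-31G(d)//B3LYP-D3(BJ)/def2-SVP in the gas phase. In electronic energy in the gas phase, the change from B3LYP-D3(BJ)/def2-SVP to B3LYP/6-31G(d)//B3LYP-D3(BJ)/def2-SVP moves the barrier, counted from the reactant at its lowest located minimum, by 0.5 kcal/mol, which counts as about the same.

We take one more name on the board, ωB97X-D/6-311+G(d,p), again as a single point. Our saddle point now stands at a 42.6 kcal/mol barrier in electronic energy above the reactant at its lowest located minimum at ωB97X-D/6-311+G(d,p)//B3LYP-D3(BJ)/def2-SVP in the gas phase. Between the two sides we find a 13.6 kcal/mol reaction energy in electronic energy between the separate, relaxed molecules of the two sides at ωB97X-D/6-311+G(d,p)//B3LYP-D3(BJ)/def2-SVP in the gas phase. In electronic energy in the gas phase, the change from B3LYP-D3(BJ)/def2-SVP to ωB97X-D/6-311+G(d,p)//B3LYP-D3(BJ)/def2-SVP raises the barrier, counted from the reactant at its lowest located minimum, by 5.6 kcal/mol.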